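Note to self: one saddle point, several correct barriers. Reading `CCC(=O)[N-:1][N+:4](C)=[CH2:2].CC(=O)O[CH:7]=[CH2:5]>>CCC(=O)[N:1]1[N:4](C)[CH2:2][C@H:7](OC(C)=O)[CH2:5]1` from the left, N1 carries a formal negative charge and an acyl group, N4 carries a formal positive charge and a methyl group, and C2 is a methylene end double-bonded to N4. On the alkene, C7 bears the acetoxy group through its oxygen, and C5 is the bare methylene end. Two bonds form: C2-C7 and N1-C5. C2-N4 drops to a single bond, and C7-C5 drops to a single bond. The drawn product holds a five-membered ring. The transition state here has the exo shape.

As drawn, from left to right, this step is a 1,3-dipolar cycloaddition of an azomethine imine to an alkene.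

What do I quote as the barrier of this step? Which kind of energy do I use, and where does the count start? I need to fix the convention before writing down any energy. The level is ωB97M-V/def2-TZVP//B3LYP-D3(BJ)/def2-SVP in the gas phase, the energies are given in electronic energy and a barrier is counted from the separated molecules, unless something else is named.

My baseline: the calculation finds a 10.3 kcal/mol barrier at ωB97M-V/def2-TZVP//B3LYP-D3(BJ)/def2-SVP in the gas phase, in electronic energy, above the separated molecules. Now I walk through the kinds of energy, keeping the same saddle point and the same starting point. Zero-point energy is the vibrational energy that a molecule holds even in its lowest state. With that term in, the saddle point carries an 11.8 kcal/mol barrier at ωB97M-V/def2-TZVP//B3LYP-D3(BJ)/def2-SVP in the gas phase, in electronic energy with zero-point energy, above the separated molecules. Enthalpy is the next stop, with an 11.1 kcal/mol barrier at ωB97M-V/def2-TZVP//B3LYP-D3(BJ)/def2-SVP in the gas phase, in enthalpy, above the separated molecules. Free energy comes next, and here the saddle point carries a 25.7 kcal/mol barrier at ωB97M-V/def2-TZVP//B3LYP-D3(BJ)/def2-SVP in the gas phase, in free energy (harmonic, 1 atm), above the separated molecules. Switching the treatment of the low modes brings a 26.2 kcal/mol barrier at ωB97M-V/def2-TZVP//B3LYP-D3(BJ)/def2-SVP in the gas phase, in free energy (low modes after Grimme, 1 atm), above the separated molecules. The standard state is the last switch, and the harmonic treatment then has a 23.8 kcal/mol barrier at ωB97M-V/def2-TZVP//B3LYP-D3(BJ)/def2-SVP in the gas phase, in free energy (harmonic, 1 M), above the separated molecules. The low-mode treatment has a 24.3 kcal/mol barrier at ωB97M-V/def2-TZVP//B3LYP-D3(BJ)/def2-SVP in the gas phase, in free energy (low modes after Grimme, 1 M), above the separated molecules.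

Up to here, every count began at the separated molecules. What happens if it begins at the minimum at the reactant end of the path, where the two partners sit as a complex? From that start, the calculation has a 19.1 kcal/mol barrier at ωB97M-V/def2-TZVP//B3LYP-D3(BJ)/def2-SVP in the gas phase, in electronic energy, above the complex of the two partners. The free-energy count from the same start comes out as a 21.1 kcal/mol barrier at ωB97M-V/def2-TZVP//B3LYP-D3(BJ)/def2-SVP in the gas phase, in free energy (harmonic, 1 atm), above the complex of the two partners.

Now for the distance between the two zeros. Counted from the complex of the two partners the barrier in electronic energy at B3LYP-D3(BJ)/def2-SVP in the gas phase is 11.5 kcal/mol higher than counted from the separated molecules. Keep basis-set superposition in mind: with a double-zeta basis, partners that sit close use each other's basis functions, so the complex and the saddle point both come out a few kcal/mol too low relative to the separated molecules.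

Last question: where does the step lead?

The step has a -36.1 kcal/mol reaction energy at ωB97M-V/def2-TZVP//B3LYP-D3(BJ)/def2-SVP in the gas phase, in electronic energy, between the minima at the two ends of the path. The step shows a -30.3 kcal/mol reaction energy at B3LYP-D3(BJ)/def2-SVP in the gas phase, in electronic energy, between the minima at the two ends of the path.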